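In `CCC(C)(C)[S@H+:2][SiH2-:6]>>CCC(C)(C)[S:2][SiH3:6]`, Si6-H2 has to be made and S2-H2 has to be broken. As drawn, from left to right, this step is a shift of a hydrogen from sulfur to silicon in the Lewis adduct of a silylene with a single thiol molecule, the second half of the insertion into the S-H bond, computed in the gas phase. On the left, S2 carries a formal positive charge and holds three partners: H2, Si6 and a carbon that bears two methyl groups and an ethyl group. Si6 carries a formal negative charge, and besides S2 it holds two hydrogens. The right side is a neutral molecule, with both formal charges gone. There S2 holds two partners, that same carbon and Si6, while Si6 holds S2 and three hydrogens, the former H2 among them. The labelled drawing gives S2 a set handedness on the left, and the right side carries that mark nowhere. The geometries come from B3LYP-D3(BJ)/def2-SVP and stay the same at both levels; the energies are electronic, in the gas phase; each reaction energy is taken between the reactant and the product, each at its lowest located minimum. At B3LYP-D3(BJ)/def2-SVP this step's reaction energy is -41.5 kcal/mol; at ωB97M-V/def2-TZVP it is -43.3 kcal/mol: the reaction energy shifts by -1.8 kcal/mol. For this class (141 counted steps), the median shift is -1.7 kcal/mol and eight of ten fall between -2.5 kcal/mol and -0.9 kcal/mol; this step is among those counted and lies inside that span. Given a further step of the class, the class's rule gives that step's reaction energy at ωB97M-V/def2-TZVP as the one at B3LYP-D3(BJ)/def2-SVP less 1.7 kcal/mol, usually to within 0.8 kcal/mol, as far as that span reaches from the median; the margin is on the shift between the two levels alone, not on how accurate either level is. This step by the rule: -41.5 kcal/mol less 1.7 kcal/mol comes to -43.2 kcal/mol, where ωB97M-V/def2-TZVP gives -43.3 kcal/mol; the difference, 0.1 kcal/mol, is inside the margin; if the 1.7 kcal/mol is left out, the gap comes to 1.8 kcal/mol.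

How often such an estimate holds was counted on some computed cases of the class; for further cases it may hold less often.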